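Two bonds have to break in `CCC[c:2]1[n:9][s:5][c:3](=O)[o:7]1>>CCC[C:2]#[N+:9][S-:5].O=[C:3]=[O:7]`, C2-O7 and S5-C3, and none has to be made between atoms that are not already joined. The starting molecule is a neutral five-membered ring holding two carbons, one nitrogen, one sulfur and one oxygen. Within the ring, C2 is bonded to N9 and O7, N9 is bonded to S5, and C3 lies between S5 and O7. A carbonyl oxygen sits on C3, and a propyl group is attached to C2 through its methylene end. Breaking the two bonds opens the ring and releases two fragments. One is carbon dioxide, in which C3 bears two double bonds to oxygen, one of them to O7. The other is an open chain: C2 is triple-bonded to N9, which bears a positive formal charge, and S5, bonded to N9 alone, bears a negative formal charge.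

This reaction's class has a card (the numbers of one class's reactions, counted together), which rests on 30 reactions of our own computing; each is, as drawn, a loss of carbon dioxide from a 1,3,4-oxathiazol-2-one to a nitrile sulfide; without exception they start from a 1,3,4-oxathiazol-2-one with an aryl, hetaryl, alkyl or substituted alkyl group at position 5. Electronic energies throughout, at ωB97M-V/def2-TZVP//B3LYP-D3(BJ)/def2-SVP in the gas phase; barriers are measured from the minimum at the reactant end of the path. The card's barriers have a median of 42.1 kcal/mol; eight of ten lie between 38.6 kcal/mol and 43.3 kcal/mol. The card checks itself: one member is left out and estimated by the median of the rest, and so each in turn; the mean miss is 1.7 kcal/mol, and for 70% of the members the estimate comes within two kcal/mol. The other members' median gives this reaction 42.1 kcal/mol. This reaction's calculated barrier is 38.7 kcal/mol. Against the card's middle eight tenths this barrier lies at the span's lower edge, within 0.1 kcal/mol of that end. Estimate and calculation lie 3.4 kcal/mol apart, the estimate too high; on the mean the card errs by 1.7 kcal/mol, so this miss is the larger. At the saddle point, eight of ten of the card's reactions show C2-O7 at 2.01 Å to 2.05 Å; estimate 2.04 Å, calculation 2.05 Å; eight of ten of the card's reactions show S5-C3 at 2.18 Å to 2.25 Å; estimate 2.21 Å, calculation 2.20 Å.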